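Starting from `C[Si](C)(C)[C@:2]12[CH:11]=[CH:1][C@H:5]([O:7][C:6]1=O)[C:9](Br)=[CH:4]2>>C[Si](C)(C)[c:2]1[cH:11][cH:1][cH:5][c:9](Br)[cH:4]1.O=[C:6]=[O:7]`, the bonds to break are C2-C6 and C5-O7, and every link between atoms on the product side is already present in the reactant.

The step drawn here, read from left to right, is a retro-Diels-Alder loss of carbon dioxide from the bicyclic adduct of a 2-pyrone and an alkyne.

The starting material is a bicycle with C2 and C5 as its two bridgeheads. Three bridges run between them: C11 and C1 joined by a double bond, C4 and C9 joined by a double bond, and the ester bridge of C6 and O7, where C6 carries the carbonyl oxygen. C2 carries the trimethylsilyl group, C5 carries a hydrogen, and C9, the ring neighbour of C5, carries bromine. The ester bridge leaves as one small molecule, carbon dioxide, in which O7-C6 rises to a double bond. The other product is a bromo(trimethylsilyl)benzene: the carbon ring C2, C11, C1, C5, C9, C4 is now a benzene ring. Its bonds C2-C11, C2-C4, C1-C5 and C5-C9 gain double-bond character, while C11-C1 and C4-C9 are no longer plain double bonds. On that ring the silyl group on C2 and the bromine on C9 stand meta to each other, with C4 between them.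

The comparison is of electronic energies in the gas phase; the geometries come from B3LYP-D3(BJ)/def2-SVP and stay the same at both levels; each reaction energy is taken between the separate, relaxed molecules of the two sides.

This step's reaction energy is -55.7 kcal/mol at B3LYP/def2-SVP and -47.9 kcal/mol at B3LYP-D3(BJ)/def2-SVP: a shift of +7.8 kcal/mol.

Among the 367 steps counted for this class, the same change of level shifts the reaction energy by +5.7 kcal/mol in the median, by +5.4 kcal/mol to +6.4 kcal/mol in eight of ten; this step is among those counted and lies over that span.

With a further step of this class in hand, the class's rule gives its reaction energy at B3LYP-D3(BJ)/def2-SVP as the one at B3LYP/def2-SVP plus 5.7 kcal/mol, allowing 0.7 kcal/mol (how far the span above reaches from its median); such a margin covers the move from one level to the other and says nothing of the error left at the second.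

This step by the rule: -55.7 kcal/mol plus 5.7 kcal/mol comes to -50.0 kcal/mol; the calculation at B3LYP-D3(BJ)/def2-SVP has -47.9 kcal/mol; 2.1 kcal/mol apart, outside the margin.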